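`[cH:6]1[cH:4][n:11][n:5][cH:9][n:1]1.CC(C)(C)/[CH:7]=[CH:3]/[N+](=O)[O-]`

Two bonds have to be made, C4-C7 and C9-C3, and the drawing marks none for outright breaking: `[cH:6]1[cH:4][n:11][n:5][cH:9][n:1]1.CC(C)(C)/[CH:7]=[CH:3]/[N+](=O)[O-]>>CC(C)(C)[C@H:7]1[C@@H:4]2[CH:6]=[N:1][C@@H:9]([N:5]=[N:11]2)[C@@H:3]1[N+](=O)[O-]`. The azine `[cH:6]1[cH:4][n:11][n:5][cH:9][n:1]1` is a six-membered ring of three carbons and three nitrogens. Going round it, the atoms run C6, C4, N11, N5, C9, N1, so C4 and C9 stand opposite each other. In the alkene `CC(C)(C)/[CH:7]=[CH:3]/[N+](=O)[O-]`, C7 carries the tert-butyl group and C3 carries the nitro group. As drawn, C4 and C9 end up as bridgeheads, joined by three bridges: C6 and N1, N11 and N5, C7 and C3. C7-C3 drops to a single bond. N11-N5 rises to a double bond, and C6-N1 rises to a double bond too. C4-N11, N5-C9, C6-C4 and C9-N1 are ring bonds of the azine, and each drops to a single bond.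

As drawn, from left to right, this step is a Diels-Alder reaction of an azine with an alkene.

A drawing gives two ends; the route between them has to come from a calculation. What follows is electronic energy at B3LYP-D3(BJ)/def2-SVP in the gas phase wherever nothing else is named, with each barrier counted from the complex of the two partners, and bond orders are Wiberg bond orders in the IAO basis and charges are IAO charges.

How far apart stand C4 and C7, and C9 and C3, at a point partway up? At 27% of the stretch of the path in which the bonds change the electronic energy at B3LYP-D3(BJ)/def2-SVP in the gas phase is 20.5 kcal/mol above the complex of the two partners, with C4-C7 at 2.41 Å (bond order 0.14), C9-C3 at 2.42 Å (0.12).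

Where on the path does the transition state lie? The transition state comes at 57% of the stretch of the path in which the bonds change. And how far have the bond changes come there? Judged by how far the bond changes have come at the transition state, 45% on average (under 40% early, over 60% late), the transition state is central; the per cent of the stretch says where it lies on the way, which is another measure. How high is that transition state? The climb comes out as a 27.8 kcal/mol barrier in electronic energy above the complex of the two partners at B3LYP-D3(BJ)/def2-SVP in the gas phase. Beside it stands a 28.5 kcal/mol barrier in electronic energy above the complex of the two partners at ωB97M-V/def2-TZVP//B3LYP-D3(BJ)/def2-SVP in the gas phase.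

Which of C4-C7 and C9-C3 has come further at that transition state? At the transition state, C4-C7 and C9-C3 are about equally far along. One transition state is a single snapshot, so a sceptic asks about the whole way: do these two bonds change together along the path, or one after the other? Along the path C4-C7 and C9-C3 change together. The path has a single stage. Where does C4-C7 reach the midpoint of its change? C4-C7 reaches half of its change at 59% of the stretch of the path in which the bonds change. And C9-C3? C9-C3 reaches half of its change at 61% of that stretch.

What lengths do C4-C7 and C9-C3 show on the far side of the transition state? At 97% of the stretch of the path in which the bonds change the electronic energy at B3LYP-D3(BJ)/def2-SVP in the gas phase is 5.7 kcal/mol above the complex of the two partners, with C4-C7 at 1.69 Å (bond order 0.87), C9-C3 at 1.67 Å (0.87). At 97% of that stretch the path is not yet at its end: the energy there lies 8.7 kcal/mol above the minimum at the product end of the path. The calculation gives a reaction energy in electronic energy between the minima at the two ends of the path at B3LYP-D3(BJ)/def2-SVP in the gas phase that comes to -3.0 kcal/mol. On the same geometries the more reliable ωB97M-V/def2-TZVP gives this step a reaction energy of -9.6 kcal/mol.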